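A: How far can the median of a class stand in for one of its members? I have a case to try it on.

B: Start with the drawings, then.

A: The reactant is `C[O:3][C:7](=O)N[N:6]=[C:2](N)N`. A methoxy oxygen, O3, sits on the carbonyl carbon C7. C7 carries an N-H nitrogen, that nitrogen is bonded to N6, and N6 is drawn with a double bond to C2, which bears two amino groups.

B: And the product?

A: `C[O:3][C:2](N)(N)[N:6]1N[C:7]1=O`. The methoxy oxygen has moved from C7 to C2. C7-O3 breaks, C2-O3 forms, and C7-N6 forms. The new bond closes a three-membered ring of N6, the N-H nitrogen and C7 in the product. C2-N6 drops to a single bond.

B: What ring do the reacting atoms make at the saddle point?

A: C7, O3, C2 and N6 form a ring of four atoms there.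

B: Which reactions do you want to borrow from, and by what are they one group?

A: I can say both.

The members of the class share this much: C7-N6 and C2-O3 form, C7-O3 breaks, and C2-N6 changes its bond order, from one reactant molecule, in the RGD1 data set, computed anew at B3LYP-D3(BJ)/def2-SVP. Nothing else is shared by rule. The numbers of the class are counted over 47 of the reactions of this class from the RGD1 data set that we have computed anew, each with a path of our own that joins its two ends.

B: Before we talk energies, name the convention.

A: For what comes next, the level is ωB97M-V/def2-TZVP//B3LYP-D3(BJ)/def2-SVP in the gas phase and the energies are given in electronic energy, unless something else is named; a barrier is counted from the minimum at the reactant end of the path.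

B: Where does the anchor lie?

A: The counted reactions give a median barrier of the class of 63.2 kcal/mol in electronic energy above the minimum at the reactant end of the path. The upper end of the spread is marked by a 90th-percentile barrier of the class of 82.3 kcal/mol.

B: And the card's figure for our molecule, made blind to it?

A: Held against the later result, the class card's estimate of 62.8 kcal/mol for the barrier in electronic energy above the minimum at the reactant end of the path at ωB97M-V/def2-TZVP//B3LYP-D3(BJ)/def2-SVP in the gas phase, made without this reaction, came out 19.6 kcal/mol too low.

B: How well does that way of estimating do over the counted reactions?

A: Testing the card on itself yields a mean absolute error of 12.3 kcal/mol for the card's own estimate of the barrier in electronic energy (the median of the other members), each member left out in turn.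

B: Now the case itself. How high is the climb?

A: For this rearrangement the calculation finds a barrier of 82.4 kcal/mol in electronic energy above the minimum at the reactant end of the path at ωB97M-V/def2-TZVP//B3LYP-D3(BJ)/def2-SVP in the gas phase.

B: And the energy of the product against the reactant?

A: The two ends of the path are separated by a reaction energy of 46.4 kcal/mol in electronic energy between the minima at the two ends of the path at ωB97M-V/def2-TZVP//B3LYP-D3(BJ)/def2-SVP in the gas phase. The counted reactions show a median reaction energy of the class of 21.1 kcal/mol in electronic energy.

B: On to geometry. What does the saddle point look like?

A: The optimised structure has lengths of 1.49 Å for C7-N6 and 2.00 Å for C2-O3 and 1.95 Å for C7-O3 at the transition state.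

B: How did the card do on the ring-closing bond?

A: For that bond, the class card's estimate of 2.21 Å for C7-N6 at the transition state, made without this reaction, came out 0.72 Å too long. Among the counted reactions there is a 10th-percentile C7-N6 length of 1.50 Å at the transition states of the class.

B: And the two bonds to the migrating oxygen?

A: On the forming side, the class card's estimate of 1.71 Å for C2-O3 at the transition state, made without this reaction, came out 0.29 Å too short. On the breaking side, the class card's estimate of 2.18 Å for C7-O3 at the transition state, made without this reaction, came out 0.23 Å too long.

B: Which of the two distances to O3 is the shorter one?

A: In the computed geometry, C7-O3 at the transition state, 1.95 Å, is shorter than C2-O3, 2.00 Å.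

B: Lengths are one measure of progress. What is the other?

A: Here bond orders are Wiberg bond orders in the IAO basis, at B3LYP-D3(BJ)/def2-SVP.

B: Which of the two new bonds has come further by that measure?

A: By it, at the transition state, C7-N6 is further along than C2-O3.

B: Where along the path does the saddle point lie?

A: In the calculation, the transition state is central.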